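`CC[C:7](=O)[C:2]#[N:4]`

Before any number is trusted, it helps to ask what the atoms have to do. C7-N4 forms and C7-C2 breaks; those are the two changes that turn `CC[C:7](=O)[C:2]#[N:4]` into `CC[C:7](=O)[N+:4]#[C-:2]`. In the reactant the carbonyl carbon C7 carries an ethyl group, an oxygen and the carbon end of the cyano group. In the product C7 keeps the ethyl group and the oxygen and holds the nitrogen end. As drawn, N4 then bears a positive formal charge and C2 a negative one. The cyano group has turned round on C7, and nothing leaves the molecule.

What does the arrangement at the top of the path look like? C7 has to be in touch with both C2 and N4 while it passes from one to the other, and at the saddle point the reacting atoms C7, C2 and N4 form a ring of three atoms. The saddle point and the minima on both sides of it were optimised at B3LYP-D3(BJ)/def2-SVP in the gas phase. Every other level named below is a single point on those geometries.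

What has to be fixed before an energy means anything? The convention: energies are given in electronic energy at B3LYP-D3(BJ)/def2-SVP in the gas phase, unless something else is named, and a barrier is counted from the minimum at the reactant end of the path.

Now the sceptic's real question. How far does the barrier of this one step depend on the level at which it is evaluated? Which way does each change of level take it, and by how much? The levels are taken in the order of their names, beginning with the one that differs from the geometry's own level in the dispersion term alone. As for that change, set against B3LYP-D3(BJ)/def2-SVP, B3LYP/def2-SVP//B3LYP-D3(BJ)/def2-SVP moves the barrier, counted from the minimum at the reactant end of the path, by 0.3 kcal/mol, which counts as about the same, both in electronic energy in the gas phase. The next level brings another name and another basis set, and here set against B3LYP-D3(BJ)/def2-SVP, M06-2X/def2-TZVP//B3LYP-D3(BJ)/def2-SVP lowers the barrier, counted from the minimum at the reactant end of the path, by 4.6 kcal/mol, both in electronic energy in the gas phase. For the last level in the row, set against B3LYP-D3(BJ)/def2-SVP, ωB97M-V/def2-TZVP//B3LYP-D3(BJ)/def2-SVP lowers the barrier, counted from the minimum at the reactant end of the path, by 5.2 kcal/mol, both in electronic energy in the gas phase.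

A shift says nothing about height until the heights themselves are set down. How high is the climb from the acyl cyanide to the three-atom ring in each case? In the same order of levels, on the geometries optimised at B3LYP-D3(BJ)/def2-SVP, the saddle point's and those of the minima on both sides, the barrier in electronic energy above the minimum at the reactant end of the path in the gas phase comes to 44.4 kcal/mol at B3LYP-D3(BJ)/def2-SVP, 44.7 kcal/mol at B3LYP/def2-SVP, 39.8 kcal/mol at M06-2X/def2-TZVP and 39.3 kcal/mol at ωB97M-V/def2-TZVP.

One question is left: where does the isocyanide end of the path lie against the cyanide end? The geometry's own level yields a reaction energy of 10.9 kcal/mol in electronic energy between the minima at the two ends of the path at B3LYP-D3(BJ)/def2-SVP in the gas phase. With the dispersion term left out, the calculation finds a reaction energy of 11.1 kcal/mol in electronic energy between the minima at the two ends of the path at B3LYP/def2-SVP//B3LYP-D3(BJ)/def2-SVP in the gas phase. The third level in the row returns a reaction energy of 10.3 kcal/mol in electronic energy between the minima at the two ends of the path at M06-2X/def2-TZVP//B3LYP-D3(BJ)/def2-SVP in the gas phase. The fourth comes to a reaction energy of 10.6 kcal/mol in electronic energy between the minima at the two ends of the path at ωB97M-V/def2-TZVP//B3LYP-D3(BJ)/def2-SVP in the gas phase.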